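I start with `C[C@H:8](N)[CH2:3][C:5](=O)O` and read off what sits where. C8 carries a methyl group, an amino group, H8 and the methylene carbon C3. C3 is joined to C5, the carbon of the carboxylic acid group. So H8 and C5 are three bonds away from each other through C8 and C3.

Now the products. `C[C:8](N)=[CH2:3]` keeps C8 and C3, drawn with a double bond between them. `O=[CH:5]O` keeps C5 with both of its oxygens and now holds the former H8. I list the changes. C8-H8 breaks. C5-H8 forms. C3-C5 breaks. C8-C3 rises to a double bond. The atoms H8, C8, C3 and C5 close a ring of four atoms at the transition state.

I write down my questions. Where on the path does the transition state lie? How high is it? Does the carbon-carbon bond to the acid group give way along with the hydrogen transfer, or at another time?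

I need conventions before any number. For the bonds, the bond orders are of Wiberg's kind, in the IAO basis and the charges are IAO charges. For the energies, what follows is electronic energy at B3LYP-D3(BJ)/def2-SVP in the gas phase wherever nothing else is named, with each barrier counted from the minimum at the reactant end of the path.

I walk from the reactant end. I want a point where H8 stands between its two carbons, and there I look at three things: the contact of H8 with C8, its contact with C5, and the link from C3 to the acid carbon. In the calculation, at 26% of the stretch of the path in which the bonds change the electronic energy at B3LYP-D3(BJ)/def2-SVP in the gas phase is 69.3 kcal/mol above the minimum at the reactant end of the path, with C5-H8 at 1.31 Å (bond order 0.61), C8-H8 at 1.84 Å (0.20), C3-C5 at 1.54 Å (0.90).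

Where is the top? I find that the transition state lies at 28% of the stretch of the path in which the bonds change. How high? The path's own answer is a barrier in electronic energy above the minimum at the reactant end of the path at B3LYP-D3(BJ)/def2-SVP in the gas phase that comes to 69.4 kcal/mol. Single-point refinement on the same geometry yields a barrier in electronic energy above the minimum at the reactant end of the path at ωB97M-V/def2-TZVP//B3LYP-D3(BJ)/def2-SVP in the gas phase that comes to 72.1 kcal/mol.

Now the question of sequence. I take the new bond to hydrogen and the carbon-carbon bond as my pair: along the path C5-H8 changes before C3-C5. To locate that on the path, I note that C5-H8 is half changed at 21% of the stretch of the path in which the bonds change, and that C3-C5 is half changed at 66% of that stretch.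

What remains is the product end. There I look at how the two fragments stand to each other, and at what energy the stretch closes. Near its end, at 99% of the stretch of the path in which the bonds change the electronic energy at B3LYP-D3(BJ)/def2-SVP in the gas phase is 37.5 kcal/mol above the minimum at the reactant end of the path, with C5-H8 at 1.11 Å (bond order 0.89), C8-H8 at 2.45 Å (0.00), C3-C5 at 2.26 Å (0.16).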